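`C=[C:2](/[CH:4]=[CH:7]\O)[C:8](C)(C)[CH3:5]`

What does a hydroxy group on C4, in place of hydrogen, do to the barrier of the fragmentation of `C=[C:2](/[CH:4]=[CH:7]\O)[C:8](C)(C)[CH3:5]` into `C=C(C)C` and the allene alcohol `C=C=CCO`, the second member being `C=C(/C(O)=C\O)C(C)(C)C`?

As drawn, C2 carries a methylene end and the quaternary carbon C8, and C8 carries three methyl groups, among them the C5 methyl group with H5. C7 bears a hydroxy group in both members and is double-bonded to C4, which stands between C7 and C2. C4 bears the one difference: hydrogen in one member, hydroxy in the other. H5 moves from C5 to C7: C7-H5 forms, C5-H5 breaks and C8-C2 breaks; C8-C5 rises to a double bond, C2-C4 rises to a double bond and C7-C4 drops to a single bond. The reacting atoms form a ring of six atoms at the transition state, and C4 is one of them. The varied group stands on an atom whose two ring bonds change order, next to C7, where the new bond to H5 forms, and next to C2, where C8-C2 breaks.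

The forecaster reasoned that the hydroxy group on C4 would stand close to C8 in the reactant. It thought that this contact would ease as C8-C2 stretched. The forecaster argued that this hydroxy group would add electron density at C7, and that this should help a hydrogen moving with protonic character. The forecaster mistook C4 for the future central allene carbon, which is in fact C2, and judged that a group on C4 would gain little conjugation in the product, and that part of the gain would be given back. The forecaster concluded that the hydroxy member would have the lower barrier, and that the gap would be kept in check by that loss.

Energies are given in electronic energy at ωB97M-V/def2-TZVP//B3LYP-D3(BJ)/def2-SVP in the gas phase, unless something else is named, and a barrier is counted from the minimum at the reactant end of the path. For the direction of the effect, the blind forecast that the hydroxy member would have the lower barrier holds: the barrier in electronic energy above the minimum at the reactant end of the path at ωB97M-V/def2-TZVP//B3LYP-D3(BJ)/def2-SVP in the gas phase for the hydrogen member, 79.1 kcal/mol, is higher than that for the hydroxy member, 74.8 kcal/mol. Set side by side, the barrier in electronic energy above the minimum at the reactant end of the path at ωB97M-V/def2-TZVP//B3LYP-D3(BJ)/def2-SVP in the gas phase of the hydroxy member lies 4.3 kcal/mol below that of the hydrogen member. The blind forecast of 2.0 kcal/mol for the gap by which the hydroxy member would lie below the other, both barriers taken in electronic energy above the minimum at the reactant end of the path at ωB97M-V/def2-TZVP//B3LYP-D3(BJ)/def2-SVP in the gas phase, came out 2.3 kcal/mol too small. The calculation also gives a barrier for the hydrogen member of 72.2 kcal/mol in electronic energy above the minimum at the reactant end of the path at B3LYP-D3(BJ)/def2-SVP in the gas phase. Beside it stands a barrier for the hydroxy member of 68.1 kcal/mol in electronic energy above the minimum at the reactant end of the path at B3LYP-D3(BJ)/def2-SVP in the gas phase.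

Bond orders are Wiberg bond orders in the IAO basis and charges are IAO charges, at B3LYP-D3(BJ)/def2-SVP. The next question concerns H5, which moves onto C7, the neighbour of the changed position. C5-H5 and C7-H5 are about equally far along at the transition state of the hydrogen member, and at the transition state of the hydroxy member, C5-H5 and C7-H5 are about equally far along. Across the pair, the two members are about the same in the share of its change in bond order that C7-H5 has made, the share of its change in bond order that C5-H5 has made, the charge on H5 and the charge on C8, all at the transition state.

Turn now to C8-C2, the bond that ties the two fragments. C8-C2 has covered 69% of the way to its product bond order at the transition state of the hydrogen member, and C8-C2 has covered 64% of the way to its product bond order at the transition state of the hydroxy member. The transition state is central in both members. Where the step ends, the reaction energy in electronic energy between the minima at the two ends of the path at ωB97M-V/def2-TZVP//B3LYP-D3(BJ)/def2-SVP in the gas phase for the hydrogen member, 37.5 kcal/mol, is higher than that for the hydroxy member, 33.4 kcal/mol.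

Now the charges on the reacting carbons. At C5, the atom that gives up H5, the charge on C5 at the transition state of the hydrogen member, -0.34 e, is more positive than that at the transition state of the hydroxy member, -0.37 e. At C7, the atom that takes up H5, the charge on C7 at the transition state of the hydrogen member, 0.03 e, is more positive than that at the transition state of the hydroxy member, -0.01 e. At C2, the neighbour of the changed position on the other side, the charge on C2 at the transition state of the hydroxy member, -0.13 e, is more negative than that at the transition state of the hydrogen member, -0.05 e.

Which charge goes with the barrier in this pair?

In this pair the lower barrier in electronic energy above the minimum at the reactant end of the path at ωB97M-V/def2-TZVP//B3LYP-D3(BJ)/def2-SVP in the gas phase goes with the more negative charge on C2 at the transition state.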